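What happens to the atoms when this nitrile oxide meets this alkyne, and what barrier does the step have?

Take the groups on the reacting atoms straight from the drawing: `CC(=O)[C:4]#[N+:3][O-:8].C[C:7]#[CH:9]>>CC(=O)[c:4]1[n:3][o:8][cH:9][c:7]1C`. The step drawn here, read from left to right, is a 1,3-dipolar cycloaddition of a nitrile oxide to an alkyne.

The left-hand molecule holds a chain of three reacting atoms: C4, N3 and O8. C4 is joined to N3 by a triple bond, and N3 to O8 by a single bond. N3 carries the formal positive charge and O8 the formal negative charge. O8 is an end of the chain and bears nothing else. C4, the other end, bears an acetyl group, a carbonyl carbon with a methyl group on it, and that carbonyl stands directly next to the reacting carbon. The second molecule, propyne, has two reacting atoms, C7 and C9, joined by a triple bond. C7 bears a methyl group and C9 a hydrogen.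

Each molecule therefore has two distinct ends, and two pairings of those ends can be drawn. The step shown takes one of them: C4 meets C7 and O8 meets C9. This places the acetyl-bearing carbon next to the methyl-bearing carbon.

Two bonds form, C4-C7 and O8-C9. C4-N3 drops to a double bond. C7-C9 drops to a double bond. No atom leaves either molecule. At the saddle point the reacting atoms form a ring of five atoms.

The product has a new ring of C4, N3, O8, C9 and C7, and the formal charges are gone. Outside the ring, C4 keeps its acetyl group, C7 its methyl group and C9 its hydrogen, while N3 and O8 bear nothing.

Both barriers count from the separated molecules, at B3LYP-D3(BJ)/def2-SVP in the gas phase, with geometries and harmonic frequencies of that level; in this class two molecules meet at the saddle point. Zero-point energy is what a molecule's vibrations keep at absolute zero; a barrier takes in its change from starting point to saddle point. This reaction's barrier: 9.4 kcal/mol in electronic energy, 10.3 kcal/mol with zero-point energy; the correction is +0.9 kcal/mol. 118 reactions of the class are counted: their median correction is +0.6 kcal/mol, and four of five run from +0.3 kcal/mol to +1.0 kcal/mol. Among these reactions a correction of +0.6 kcal/mol brought the electronic barrier to the one with zero-point energy, within a margin of 0.4 kcal/mol, in at least four cases in five. Here: 10.0 kcal/mol by the sum, 10.3 kcal/mol by the calculation: 0.3 kcal/mol apart, inside the margin.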